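`C[c:7]1[n:8][n:2][n:4](-c2ccc(-c3cccc(F)c3)cc2)[n:9]1`

The bonds at stake are C7-N8 and N4-N2 in `C[c:7]1[n:8][n:2][n:4](-c2ccc(-c3cccc(F)c3)cc2)[n:9]1>>C[C:7]#[N+:9][N-:4]c1ccc(-c2cccc(F)c2)cc1.[N:8]#[N:2]`. The step drawn here, read from left to right, is a loss of dinitrogen from a 2-substituted tetrazole to a nitrile imine. The starting molecule, `C[c:7]1[n:8][n:2][n:4](-c2ccc(-c3cccc(F)c3)cc2)[n:9]1`, has a five-membered ring of one carbon and four nitrogens, running C7, N8, N2, N4, N9 and back to C7. C7 carries a methyl group. N4 carries the aryl group: a benzene ring bonded to N4, with a second benzene ring at the position para to N4, and on that second ring a fluorine meta to the link between the two rings. N8, N2 and N9 carry no substituent. Both C7-N8 and N4-N2 have to break, and no bond forms between atoms that start apart. C7-N8 joins the methyl-bearing carbon to one end of the nitrogen pair N8 and N2; N4-N2 joins the aryl-bearing nitrogen to the other end. N9 is the ring atom that links C7 and N4 on the other side. Cutting the ring at these two places releases N8 and N2 as one molecule, `N#N`, with a triple bond between them. The other product, `C[C:7]#[N+:9][N-:4]c1ccc(-c2cccc(F)c2)cc1`, is an open chain in which C7 and N9 share a triple bond and N9 and N4 share a single bond. That chain bears a formal positive charge on N9 and a formal negative charge on N4. A solvent model enters by single points alone, on the geometries optimised in the gas phase; the level is B3LYP-D3(BJ)/def2-SVP throughout, and the kind of energy is electronic; the zero of every barrier is the reactant at its lowest located minimum. This step's barrier is 38.7 kcal/mol in the gas phase and 39.3 kcal/mol in a conductor-like polarizable continuum model of toluene, and the shift is +0.6 kcal/mol. With 274 steps of this class counted, eight of ten shifts lie from +0.6 kcal/mol to +2.0 kcal/mol, around a median of +1.7 kcal/mol; this step is one of the counted; it lies at the lower edge of that span. For a further step that belongs to this class, its barrier in the gas phase plus 1.7 kcal/mol stands for the one in the conductor-like model of toluene, the margin being 1.1 kcal/mol (so far does the span reach from its median); the margin is on the shift alone, not on how true the continuum model is; more than half of the median shift is margin here (1.1 kcal/mol of 1.7 kcal/mol): the direction carries to a further step, the size much less so. For the step at hand, 38.7 kcal/mol plus 1.7 kcal/mol gives 40.4 kcal/mol, while the conductor-like model of toluene gives 39.3 kcal/mol, so that 1.1 kcal/mol lies between the two, inside the margin; without the 1.7 kcal/mol of the rule the gap is 0.6 kcal/mol, the smaller of the two: here the 1.7 kcal/mol takes the estimate further off.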